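The dimethylcarbamoyl member: `CN(C)C(=O)C[CH2:9][C:5](=O)[N:8]=[N+:6]=[N-:4]>>CN(C)C(=O)C[CH2:9][N:8]=[C:5]=O.[N:6]#[N:4]`. The dimethoxymethyl member: `COC(C[CH2:9][C:5](=O)[N:8]=[N+:6]=[N-:4])OC>>COC(C[CH2:9][N:8]=[C:5]=O)OC.[N:6]#[N:4]`. As drawn, from left to right, either reaction is a Curtius rearrangement.

One thing separates the two structures: the group at the far end of the chain. The dimethylcarbamoyl member carries a carbonyl carbon with a dimethylamino group on it, an amide. The dimethoxymethyl member carries at the same place a carbon with one hydrogen and two methoxy groups, an acetal. The rest of the two molecules is the same. Each is an acyl azide on a chain of two methylene groups: C9 is the methylene bonded to the carbonyl carbon C5, C5 also holds N8, and the azide runs on from N8 through N6 to N4. The changed group is attached to the unlabelled methylene, and that methylene is attached to C9. So the group stands on none of the reacting atoms and next to none of them; one methylene lies between it and C9. In both reactions C9-N8 forms, C9-C5 breaks and N8-N6 breaks. C5-N8 rises to a double bond, and N6-N4 becomes the triple bond of a nitrogen molecule. The other product is an isocyanate, in which N8 stands between C9 and C5, with the changed group still on the chain.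

Which barrier is the lower is said only for gaps over 1.0 kcal/mol; the barriers are given in electronic energy, in the gas phase; the zero of both barriers is the reactant at its lowest located minimum; the geometries come from B3LYP-D3(BJ)/def2-SVP for both levels. The dimethylcarbamoyl member comes to a barrier of 38.7 kcal/mol at B3LYP-D3(BJ)/def2-SVP, the dimethoxymethyl member to one of 36.0 kcal/mol; the dimethoxymethyl member's is the lower by 2.7 kcal/mol. At ωB97M-V/def2-TZVP the calculation gives 30.2 kcal/mol for the dimethylcarbamoyl member and 27.5 kcal/mol for the dimethoxymethyl member, a gap of 2.7 kcal/mol with the dimethoxymethyl member as the lower. The dimethylcarbamoyl member's barrier moves by -8.5 kcal/mol from B3LYP-D3(BJ)/def2-SVP to ωB97M-V/def2-TZVP, the dimethoxymethyl member's by -8.5 kcal/mol: taken as the dimethoxymethyl member's barrier less the dimethylcarbamoyl member's, the gap is -2.7 kcal/mol before the change and after, the same to the tenth. Over 238 counted pairs, made of 183 reactions of this class, by size, the median move is 8.3 kcal/mol for a barrier and 0.2 kcal/mol for a gap, and eight gaps of ten move by 0.9 kcal/mol or less; of the 100 pairs with a called gap at B3LYP-D3(BJ)/def2-SVP the order is the same at ωB97M-V/def2-TZVP for 73, the other way round for none and too close to call for 27; this pair is one of those counted. If a further pair of this class is in question, take the gap at B3LYP-D3(BJ)/def2-SVP as the estimate of the gap at ωB97M-V/def2-TZVP, usually to within 0.9 kcal/mol; the barriers themselves move at least twice as far: 8.3 kcal/mol in the median against 0.2 kcal/mol; the 0.9 kcal/mol comes from the spread of the gaps' moves and says nothing of the error of either level. With 0.0 kcal/mol, the move of this pair's gap lies within the allowance of 0.9 kcal/mol; the order of the two holds, with the dimethoxymethyl member the lower at B3LYP-D3(BJ)/def2-SVP as at ωB97M-V/def2-TZVP.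

How often such an estimate holds was counted on some computed cases of the class; for further cases it may hold less often.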